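Which bonds have to be made and broken in `C=[C:9]([N:3](C)[N:2]=O)[CH2:8]C>>C[CH2:8][N:2]=O.C=[C:9]=[N:3]C`?

C8-N2 has to be made, C8-C9 and N3-N2 have to be broken, and N3-C9 rises to a double bond in the same step. Steps of two public data sets, computed anew, with the same pattern of forming, breaking and order-changing bonds between the same elements make up its class.

Let us go through the reactant `C=[C:9]([CH2:8]C)[N:3](C)[N:2]=O` atom by atom. C9 has three neighbours and bears no hydrogen: a terminal methylene carbon joined by a carbon-carbon double bond, C8 joined by a single bond, and N3 joined by a single bond. C8 is the methylene carbon of an ethyl group, and it bears a methyl group and two hydrogens. N3 also has three neighbours: C9, a methyl group and N2. N2 belongs to a nitroso group, joined to N3 by a single bond and to oxygen by a double bond. The reactant is an open-chain enamine whose nitrogen carries that nitroso group; it is neutral, and no atom in it bears a formal charge.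

In this one step, a single molecule gives two, and the ethyl group passes from C9 to N2. At the saddle point, C8, N2, N3 and C9 form a ring of four atoms. The new bond gives nitrosoethane `C[CH2:8][N:2]=O`, in which N2 now bears the ethyl group and keeps its oxygen. The other product is the ketenimine `C=[C:9]=[N:3]C`, in which C9 now bears two double bonds, one to the methylene carbon and one to N3, and N3 keeps its methyl group.

Counted from the minimum at the reactant end of the path: electronic energies, gas phase, geometries from B3LYP-D3(BJ)/def2-SVP throughout. This step's barrier reads 83.0 kcal/mol at B3LYP/def2-SVP and 82.8 kcal/mol at B3LYP-D3(BJ)/def2-SVP, a move by -0.2 kcal/mol. The 48 steps of its class computed alike show -0.7 kcal/mol in the median for that change, eight of ten between -1.4 kcal/mol and 0.0 kcal/mol: this step lies inside that span. The barrier at B3LYP/def2-SVP with the class's median added came within 0.7 kcal/mol of the barrier at B3LYP-D3(BJ)/def2-SVP in eight of ten or more of these steps: allow for as much on a next step of the class. For this step the sum is 82.3 kcal/mol and the barrier at B3LYP-D3(BJ)/def2-SVP 82.8 kcal/mol: 0.5 kcal/mol apart, within the allowance; without the median added the miss is 0.2 kcal/mol; this step is one of the 48 steps counted.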